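`C/[N+:5]([CH2-:7])=[CH:4]/C.C[C:9](C)=[CH:3]CC#N`

Student: What happens to this ring closure when the cyanomethyl group on C3 is exchanged for a difluoromethyl group?

Tutor: Let us start with what stays the same. Both reactions use one dipole, `C/[N+:5]([CH2-:7])=[CH:4]/C`, with its methylene end C7, its middle atom N5 and its methyl-bearing C4. Both alkenes carry two methyl groups on C9. The cyanomethyl reaction is drawn as `C/[N+:5]([CH2-:7])=[CH:4]/C.C[C:9](C)=[CH:3]CC#N>>C[N:5]1[CH2:7][C@@H:3](CC#N)[C:9](C)(C)[C@H:4]1C`, and the other alkene is `C[C:9](C)=[CH:3]C(F)F`. In each reaction, C4-C9 forms and C7-C3 forms, and a ring of five atoms closes through N5. C4-N5 and C9-C3 each drop to a single bond.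

Now the one change. The varied group is attached directly to C3, and C3 is one end of the new bond C7-C3. The group's own atoms form no new ring bond. That leaves some open questions. How high is each barrier? Does anything differ at C7-C3, the bond on the changed atom? What about C4-C9, at the other end of the alkene? And where does each step end?

Take the barrier to begin with. As a convention for the energies, here the level is ωB97M-V/def2-TZVP//B3LYP-D3(BJ)/def2-SVP in the gas phase, energies are told in electronic energy and a barrier is measured from the separated molecules, save where something else is named. For this pair, going from the cyanomethyl member to the difluoromethyl member lowers the barrier in electronic energy above the separated molecules at ωB97M-V/def2-TZVP//B3LYP-D3(BJ)/def2-SVP in the gas phase by 2.9 kcal/mol, from 4.4 kcal/mol to 1.5 kcal/mol.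

Next, look at the two exo transition states, beginning with the lengths of the forming bonds, C7-C3 and then its partner. C4-C9 at the transition state of the cyanomethyl member, 2.47 Å, and C7-C3, 2.47 Å, are about the same. C4-C9 at the transition state of the difluoromethyl member, 2.48 Å, and C7-C3, 2.48 Å, are about the same.

How far has each bond come? By bond order is meant the Wiberg bond order in the IAO basis, at B3LYP-D3(BJ)/def2-SVP. At the transition state of the cyanomethyl member, C7-C3 and C4-C9 are about equally far along. At the transition state of the difluoromethyl member, C4-C9 and C7-C3 are about equally far along. Setting the two members side by side, the two members are about the same in the C4-C9 distance, the C7-C3 distance, the mean share of their change in bond order that the two forming bonds have made and the synchronicity, all at the transition state. As for the position on the path, the transition state is early in both members.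

Where does each step end? The reaction energy in electronic energy between the separate, relaxed molecules of the two sides at ωB97M-V/def2-TZVP//B3LYP-D3(BJ)/def2-SVP in the gas phase for the cyanomethyl member, -70.8 kcal/mol, is higher than that for the difluoromethyl member, -72.7 kcal/mol.

Finally, here is a second pair of barriers to set beside the first: the barrier in electronic energy above the separated molecules at B3LYP-D3(BJ)/def2-SVP in the gas phase for the difluoromethyl member, -3.7 kcal/mol, is lower than that for the cyanomethyl member, -0.1 kcal/mol.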